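Notes on one step, drawn as `Clc1ccccc1/[CH:9]=[CH:6]/[CH2:1][SiH3:3]>>Clc1ccccc1[C@@H:9]([SiH3:3])[CH:6]=[CH2:1]`. Start with the left side. C1 is a methylene carbon carrying the silyl group through Si3, and its neighbour C6 is double-bonded to C9. C9 carries one hydrogen and a phenyl ring with chlorine ortho to the attachment point. On the right side, Si3 sits on C9, which keeps its ring and its hydrogen, and C1 is a terminal methylene double-bonded to C6.

The step drawn here, read from left to right, is a 1,3-silyl shift of an allylsilane.

From the drawing alone, Si3-C9 forms and Si3-C1 breaks. In the same step, C6-C9 drops to a single bond and C1-C6 rises to a double bond. A convention for these notes: by bond order is meant the Wiberg bond order in the IAO basis, by charge the IAO charge, at B3LYP-D3(BJ)/def2-SVP.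

Open questions. How long are the two silicon-carbon bonds at the saddle point? Which of them has come further? What happens to the charges on silicon and on the two end carbons? How high is the barrier, and where does the step end?

Geometry comes next. The optimised saddle point has lengths of 2.35 Å for Si3-C9 and 2.41 Å for Si3-C1 at the transition state. For scale, the two ends of the path have Si3-C1 measuring 1.91 Å at the reactant end of the path and Si3-C9 measuring 1.92 Å at the product end of the path.

Now the bond orders of the two silicon-carbon contacts. The saddle point carries a bond order of 0.23 for Si3-C9 at the transition state and a bond order of 0.22 for Si3-C1. Si3-C9 has covered 25% of the way to its product bond order, and Si3-C1 has covered 78% of the way to its product bond order. At the transition state, Si3-C1 is further along than Si3-C9.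

The three-carbon chain needs a look as well. Its two links at the saddle point have a bond order of 1.32 for C1-C6 at the transition state and a bond order of 1.22 for C6-C9.

Placing the saddle point between the two ends: on average the two forming and breaking bonds stand at 51% of their change in bond order. The saddle point is central, and along the path the bonds change in one stage.

On to the charges, atom by atom. Silicon starts with a charge of 0.63 e on Si3 at the reactant end of the path and then shows a charge of 0.74 e on Si3 at the transition state. The carbon it leaves starts with a charge of -0.51 e on C1 at the reactant end of the path and then shows a charge of -0.41 e on C1 at the transition state. The carbon it reaches starts with a charge of -0.16 e on C9 at the reactant end of the path and then shows a charge of -0.28 e on C9 at the transition state.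

That leaves the energies. The level is ωB97M-V/def2-TZVP//B3LYP-D3(BJ)/def2-SVP in the gas phase and the energies are given in electronic energy, unless something else is named; a barrier is counted from the reactant at its lowest located minimum. The calculation gives a barrier of 46.9 kcal/mol in electronic energy above the reactant at its lowest located minimum at ωB97M-V/def2-TZVP//B3LYP-D3(BJ)/def2-SVP in the gas phase.

And the end of the step? Here the calculation has a reaction energy of 4.0 kcal/mol in electronic energy between the separate, relaxed molecules of the two sides at ωB97M-V/def2-TZVP//B3LYP-D3(BJ)/def2-SVP in the gas phase.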